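Let us look at what sits on the ring of `C[C:1]1=[C:6](c2cccc([N+](=O)[O-])c2)[CH2:8][O:5][S@@:7](=O)[CH2:3]1`. C6 carries the aryl group, here the 3-nitrophenyl group, and its neighbour C1 carries a methyl group. C1 and C6 share the double bond of the ring. Beyond C6 we find the methylene carbon C8, bound to O5. Beyond C1 we find the methylene carbon C3, bound to S7. S7 also bears a doubly bonded oxygen outside the ring, and O5 is bound to S7, so the ring holds six atoms: C1, C6, C8, O5, S7 and C3.

Now we draw the reaction: `C[C:1]1=[C:6](c2cccc([N+](=O)[O-])c2)[CH2:8][O:5][S@@:7](=O)[CH2:3]1>>C[C:1]([C:6](c1cccc([N+](=O)[O-])c1)=[CH2:8])=[CH2:3].O=[S:7]=[O:5]`. C3-S7 breaks and C8-O5 breaks, and sulfur dioxide leaves. C3-C1 rises to a double bond, C6-C8 rises to a double bond, and C1-C6 drops to a single bond. O5-S7 rises to a double bond in the sulfur dioxide. The carbon product is a diene with the methyl group and the aryl group on its two inner carbons. The same bonds change in all four members, and the reacting atoms form a ring of six at each transition state.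

What differs is the aryl group on C6. The 3-methoxyphenyl member, `COc1cccc([C:6]2=[C:1](C)[CH2:3][S@@:7](=O)[O:5][CH2:8]2)c1`, has its methoxy group meta to the ring carbon bonded to C6. The 4-methoxyphenyl member, `COc1ccc([C:6]2=[C:1](C)[CH2:3][S@@:7](=O)[O:5][CH2:8]2)cc1`, has it para. The 2-methoxyphenyl member, `COc1ccccc1[C:6]1=[C:1](C)[CH2:3][S@@:7](=O)[O:5][CH2:8]1`, has it ortho. These three form one group, with a single methoxy group placed at three sites. The 3-nitrophenyl member has a nitro group instead, at the meta site. In each member the varied group lies on the aryl ring, outside the six reacting atoms, and C6 links that ring to C8.

From the structures alone, what should the barriers do? The forecaster reasoned that partial positive character would develop at C8 and, mistakenly, that it would be relayed through C6 into the aryl ring; such a charge is allylic and spreads to C1, not onto the middle carbon C6 or into the aryl ring there. From that mistaken premise the forecaster expected that a donor on that ring would stabilise the transition state and that an acceptor would destabilise it. The forecaster argued that the para methoxy group would donate straight onto the carbon bonded to C6 and that the 4-methoxyphenyl member would have the lowest barrier. The forecaster judged that the meta methoxy group would act only weakly and that the 3-methoxyphenyl member would come next. The forecaster thought that the ortho methoxy group would twist the aryl ring away from the forming diene and that the 2-methoxyphenyl member would come above both other methoxy cases. The forecaster expected that the nitro group would deplete the ring and that the 3-nitrophenyl member would have the highest barrier.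

Before we write a number we settle our terms: the level is ωB97M-V/def2-TZVP//B3LYP-D3(BJ)/def2-SVP in the gas phase and the energies are given in electronic energy, unless something else is named; a barrier is counted from the reactant at its lowest located minimum. Each member's transition state is the exo one; the endo paths are not compared here. Now the four barriers: the blind forecast that the barriers would rise in the order the 4-methoxyphenyl member, the 3-methoxyphenyl member, the 2-methoxyphenyl member and the 3-nitrophenyl member stays open: the calculation does not settle it: in rising order of the barrier in electronic energy above the reactant at its lowest located minimum at ωB97M-V/def2-TZVP//B3LYP-D3(BJ)/def2-SVP in the gas phase: the 2-methoxyphenyl member, 26.6 kcal/mol, and the 3-nitrophenyl member, 26.7 kcal/mol, and the 3-methoxyphenyl member, 26.8 kcal/mol, and the 4-methoxyphenyl member, 26.9 kcal/mol, about the same. Across the series the calculation has a range of 0.3 kcal/mol between the lowest and the highest value of the barrier in electronic energy above the reactant at its lowest located minimum at ωB97M-V/def2-TZVP//B3LYP-D3(BJ)/def2-SVP in the gas phase in the series.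

What does it cost overall to lose sulfur dioxide? We begin with a reaction energy of 10.0 kcal/mol in electronic energy between the separate, relaxed molecules of the two sides at ωB97M-V/def2-TZVP//B3LYP-D3(BJ)/def2-SVP in the gas phase for the 3-nitrophenyl member. Next to it we write a reaction energy of 10.8 kcal/mol in electronic energy between the separate, relaxed molecules of the two sides at ωB97M-V/def2-TZVP//B3LYP-D3(BJ)/def2-SVP in the gas phase for the 3-methoxyphenyl member. Under that comes a reaction energy of 10.8 kcal/mol in electronic energy between the separate, relaxed molecules of the two sides at ωB97M-V/def2-TZVP//B3LYP-D3(BJ)/def2-SVP in the gas phase for the 4-methoxyphenyl member. The remaining entry is a reaction energy of 11.7 kcal/mol in electronic energy between the separate, relaxed molecules of the two sides at ωB97M-V/def2-TZVP//B3LYP-D3(BJ)/def2-SVP in the gas phase for the 2-methoxyphenyl member.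

Now we turn to the two bonds that break. The optimised structures have C3-S7 at 2.32 Å and C8-O5 at 1.95 Å at the transition state of the 3-nitrophenyl member, and C3-S7 at 2.31 Å and C8-O5 at 1.97 Å at the transition state of the 3-methoxyphenyl member. Alongside these we set C3-S7 at 2.31 Å and C8-O5 at 1.96 Å at the transition state of the 4-methoxyphenyl member, and C3-S7 at 2.29 Å and C8-O5 at 1.97 Å at the transition state of the 2-methoxyphenyl member.

To speak of bond change we need a measure: bond orders are Wiberg bond orders in the IAO basis, at B3LYP-D3(BJ)/def2-SVP. The two breaking bonds have made 55% of their change in bond order on average at the transition state of the 3-nitrophenyl member, and the two breaking bonds have made 55% of their change in bond order on average at the transition state of the 3-methoxyphenyl member. For the remaining pair, the two breaking bonds have made 54% of their change in bond order on average at the transition state of the 4-methoxyphenyl member, and the two breaking bonds have made 54% of their change in bond order on average at the transition state of the 2-methoxyphenyl member.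

How evenly do the bonds change in each reaction? The calculation reports a synchronicity of 0.97 at the transition state of the 3-nitrophenyl member and a synchronicity of 0.96 at the transition state of the 3-methoxyphenyl member. Beside them we place a synchronicity of 0.96 at the transition state of the 4-methoxyphenyl member and a synchronicity of 0.95 at the transition state of the 2-methoxyphenyl member.

And where does the saddle point sit along the path? The transition state is central in all four members.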